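`Cl[C:9](=[CH2:3])[CH:5]=[O:1].C1C[CH:8]=[CH:2]O1`

You have two bonds to make here, C3-C2 and O1-C8, and the drawing tells you where: `Cl[C:9](=[CH2:3])[CH:5]=[O:1].C1C[CH:8]=[CH:2]O1>>Cl[C:9]1=[CH:5][O:1][C@@H:8]2CCO[C@@H:2]2[CH2:3]1`. The step drawn here, read from left to right, is a hetero-Diels-Alder reaction of a heterodiene with an alkene. What are you looking at on the left? The heterodiene is a three-carbon aldehyde: O1 is the carbonyl oxygen on C5, C5 is joined to C9, C9 carries the chlorine, and C3 is the terminal methylene carbon on C9. And the alkene? It is a five-membered ring with one oxygen, and its double bond runs between C2 and C8; C2 is bonded to the ring oxygen, C8 to a ring methylene group. Which bonds are gone? No pair of atoms comes apart. C3-C9, C5-O1 and C2-C8 each drop to a single bond, and C9-C5 rises to a double bond. What do you have on the right? One molecule with two fused rings. The new ring has six atoms, O1, C5, C9, C3, C2 and C8, and it shares C2 and C8 with the five-membered ring. C2 and C8 each carry one hydrogen and are drawn as stereocentres. Electronic energies in the gas phase are used throughout; the geometries come from B3LYP-D3(BJ)/def2-SVP and stay the same at both levels; reaction energies are differences between the separate, relaxed molecules of the two sides. At B3LYP-D3(BJ)/def2-SVP this step's reaction energy is -31.8 kcal/mol; at B3LYP-D3(BJ)/def2-TZVP it is -25.3 kcal/mol; that is a shift of +6.5 kcal/mol. For this class (174 counted steps), the median shift is +7.1 kcal/mol and eight of ten fall between +6.6 kcal/mol and +7.9 kcal/mol; this step is among those counted and lies under that span. For a further step of this class, its reaction energy at B3LYP-D3(BJ)/def2-SVP plus 7.1 kcal/mol stands for the one at B3LYP-D3(BJ)/def2-TZVP, give or take 0.8 kcal/mol, as far as that span reaches from the median; it is the shift's spread that the margin measures: how near either level comes to the true value is another matter. For this step the rule yields -31.8 kcal/mol plus 7.1 kcal/mol, that is -24.7 kcal/mol; the calculation at B3LYP-D3(BJ)/def2-TZVP has -25.3 kcal/mol, 0.6 kcal/mol away, inside the margin; since the margin is the span's longer side, a step beyond the end nearer the median can still lie inside it.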